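`C1CC([CH2:6]/[CH:9]=[CH:10]\[CH:2]=[CH:4]/[CH:1]=[CH2:8])C1>>C1CC(/[CH:6]=[CH:9]/[CH:10]=[CH:2]\[CH:4]=[CH:1]/[CH3:8])C1`

`OC[CH2:6]/[CH:9]=[CH:10]\[CH:2]=[CH:4]/[CH:1]=[CH2:8]>>OC/[CH:6]=[CH:9]/[CH:10]=[CH:2]\[CH:4]=[CH:1]/[CH3:8]`

As drawn, from left to right, either reaction is a [1,7]-sigmatropic hydrogen shift.

Both reactions share one reacting frame: an open chain of seven carbons, running C6, C9, C10, C2, C4, C1, C8, with double bonds at C9-C10, C2-C4 and C1-C8 and with C6 as the saturated carbon beside this triene. In the cyclobutyl member and in the hydroxymethyl member alike, the hydrogen H6 starts on C6 and ends on C8, the opposite terminus of the chain. H6-C6 breaks and H6-C8 forms. C9-C10 drops to a single bond, C2-C4 drops to a single bond and C1-C8 drops to a single bond. C6-C9 rises to a double bond, C10-C2 rises to a double bond and C4-C1 rises to a double bond. The one group that differs stands on C6, an atom that gives up a bond: a cyclobutyl group in the cyclobutyl member, a hydroxymethyl group in the hydroxymethyl member. The cyclobutyl group is a saturated ring of four carbons, joined to the chain through one of them. The hydroxymethyl group is a single carbon bearing a hydroxyl, with its oxygen two bonds from C6. Neither group has a bond that forms or breaks. Each product is again an open-chain triene, with its group on a doubly bonded C6 and a methyl group at C8.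

The numbers compared are electronic energies at B3LYP-D3(BJ)/def2-SVP; both media use one set of geometries, optimised in the gas phase; no lower barrier is named where the two lie within 1.0 kcal/mol; either member's barrier starts from the reactant at its lowest located minimum. The barriers in the gas phase are 20.7 kcal/mol for the cyclobutyl member and 23.3 kcal/mol for the hydroxymethyl member, a gap of 2.6 kcal/mol with the cyclobutyl member as the lower. In a conductor-like polarizable continuum model of acetonitrile the calculation gives 21.3 kcal/mol for the cyclobutyl member and 22.8 kcal/mol for the hydroxymethyl member; the gap is 1.5 kcal/mol, and the lower barrier is the cyclobutyl member's. With the change of medium the cyclobutyl member's barrier moves by +0.6 kcal/mol and the hydroxymethyl member's by -0.5 kcal/mol; the hydroxymethyl member's barrier less the cyclobutyl member's makes a gap of +2.6 kcal/mol before the change and of +1.5 kcal/mol after, a move of 1.1 kcal/mol. Among 164 counted pairs that 66 reactions of the class form, the same change of medium moves a barrier by 0.5 kcal/mol in the median and a pair's gap by 0.1 kcal/mol, sizes without sign; eight of ten gaps move by 0.5 kcal/mol or less; the order that is called in the gas phase, in 102 pairs, stands in the conductor-like model of acetonitrile in 95, is turned round in none and is too close to call in 7; the count takes in this pair too. When a further pair of the class is taken up, take the gap in the gas phase as the estimate of the gap in the conductor-like model of acetonitrile, usually to within 0.5 kcal/mol; a single barrier is another matter: its median move, 0.5 kcal/mol, is at least twice the gap's, 0.1 kcal/mol; the 0.5 kcal/mol comes from the spread of the gaps' moves and says nothing of the error of the continuum model. This pair's gap moves by 1.1 kcal/mol, beyond the allowance of 0.5 kcal/mol; and the order stands: the lower barrier is the cyclobutyl member's in the gas phase and in the conductor-like model of acetonitrile.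

How often such an estimate holds was counted on some computed cases of the class; for further cases it may hold less often.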